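Which bonds are new and which are gone across `c1cc[c:8]([O:9]/[CH:2]=[N:6]/c2ccoc2)cc1>>c1cc[c:8]([N:6](c2ccoc2)[CH:2]=[O:9])cc1`?

The left-hand molecule carries a phenyl ring on O9, bonded through C8, and a furan ring on N6, bonded through a beta carbon of that ring. Between O9 and N6 stands C2, a carbon with one hydrogen, single-bonded to O9 and double-bonded to N6. The phenyl ring bears no substituent besides this link, and the beta carbon on N6 lies two bonds from the furan oxygen. As drawn, from left to right, this step is a Chapman rearrangement.

The right-hand molecule is a formamide: C2 with its hydrogen is a carbonyl carbon, double-bonded to O9, and N6 is a tertiary amide nitrogen that holds the phenyl ring and the furan ring, each through a ring carbon. C8-N6 is the new bond. C8-O9 is lost. O9-C2 rises to a double bond, and C2-N6 drops to a single bond. O9 has two bonded neighbours on the left and one on the right; N6 has two on the left and three on the right. Neither molecule carries a formal charge. Left and right are isomers, with one molecule on each side.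

In this class one molecule becomes another; the two reaction energies told here are taken between the reactant and the product, each at its lowest located minimum, as the product side's energy less the reactant side's; a single level serves throughout, B3LYP-D3(BJ)/def2-SVP in the gas phase, for geometries and harmonic frequencies too; each species counts as an ideal gas at 1 atm, 298.15 K. For this step the calculation gives a reaction energy of -19.3 kcal/mol in electronic energy and of -17.9 kcal/mol in free energy: its correction is +1.4 kcal/mol. The entropy term alone comes to +1.1 kcal/mol: as many molecules leave as entered, and what changes is mostly vibration; beside the entropy term stands +0.3 kcal/mol of zero-point energy and thermal enthalpy. Across all classes, over 14,077 computed steps in which one molecule becomes another (none larger than 26 non-hydrogen atoms), the correction has a median of 0.0 kcal/mol, and four in five lie between -1.7 kcal/mol and +2.8 kcal/mol; without a class to go by, the estimate is the electronic reaction energy itself, give or take 2.8 kcal/mol. Set apart as this class, 151 counted steps show a median correction of +1.0 kcal/mol, with +0.4 kcal/mol to +1.9 kcal/mol for four in five; the step told here stands inside that range. For a further step of the class: add 1.0 kcal/mol to its electronic reaction energy to obtain the one in free energy; margin 0.9 kcal/mol (how far that range reaches from its median); it is the correction's spread that the margin measures: how accurate the reaction energy is at this level is another matter. Worked on this step, the rule by the count of molecules keeps -19.3 kcal/mol; computed: -17.9 kcal/mol; 1.4 kcal/mol apart, inside the count's margin of 2.8 kcal/mol. The class's rule, worked likewise: -19.3 kcal/mol plus 1.0 kcal/mol gives -18.3 kcal/mol, 0.4 kcal/mol from the computed -17.9 kcal/mol, inside the class's margin of 0.9 kcal/mol; here the class's rule comes nearer.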